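`[Pd+:6](<-[P:2](C(C)C)(C(C)C)C(C)C)([c:5]1c(-c2ccccc2)nn(-c2nc(C(=O)O)cs2)c1-c1ccccc1)<-[OH:3][B-:4](O)([c:1]1ccc(F)cc1)O`

Palladium keeps three partners on both sides of this step: its phosphine, the pyrazole ring held through C5, and the oxygen O3, which stays on boron as well. Look at what changes around them. `[Pd+:6](<-[P:2](C(C)C)(C(C)C)C(C)C)([c:5]1c(-c2ccccc2)nn(-c2nc(C(=O)O)cs2)c1-c1ccccc1)<-[OH:3][B-:4](O)([c:1]1ccc(F)cc1)O>>[Pd:6]([c:5]1c(-c2ccccc2)nn(-c2nc(cs2)C(=O)O)c1-c1ccccc1)([c:1]1ccc(cc1)F)(<-[P:2](C(C)C)(C(C)C)C(C)C)<-[OH:3][B:4](O)O` Both geometries and energies were produced by a neural network potential, OrbMol v2. You read the drawing from the metal outward. What sits on palladium at the start? The phosphine is triisopropylphosphine, bound through P2. Beside it you find C5 of the pyrazole ring, which also carries phenyl groups and a thiazole ring with a carboxylic acid, and O3, a hydroxyl oxygen on B4. C1 already touches Pd6 at the start, though the drawing shows no bond between the two. Now read boron: B4 holds O3, further hydroxyl groups and the fluorophenyl ring through C1. In kind, the step is a transmetalation from a bound boronate. The bond Pd6-C1 is completed, and C1-B4 is lost.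

The forecaster, who had only this drawing, first noticed a cationic metal with the aryl carbon already leaning on it, and judged the ring of Pd6, O3, B4 and C1 to be pre-organised. The forecaster reasoned that no ligand had to leave and that the aryl ring only had to tilt upright to face the metal. The step looked to the forecaster like an electrophilic attack of palladium on the ipso carbon, with a negatively charged boron giving up its aryl group readily and a cationic metal pulling hard. That charge pairing, the forecaster thought, promised a low barrier, though ring strain and the crowding isopropyl groups kept it from vanishing. The forecaster also saw a full bond from metal to aryl carbon replacing a weak contact and a strained borate, with boron turning neutral and planar and the charge separation disappearing in the gas phase, and so called the step clearly downhill, with some gain taken back by the aryl groups sitting side by side on the metal. Finally, the forecaster reasoned that a downhill step placed the saddle point early to central, and set both bond lengths on that basis.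

Now turn to the calculation. The potential approximates ωB97M-V in def2-TZVPD. You follow one path from the first minimum to the second. The scale is gas-phase electronic energy, from the starting minimum. The climb ends at a saddle point 11.4 kcal/mol above the start. The path started from a single initial conformer. The guess of 9.0 kcal/mol for the barrier was 2.4 kcal/mol too low. And where does the path finish? The second minimum sits 2.0 kcal/mol below the first. From there the profile gives 13.4 kcal/mol for the reverse step. The guess for the end minus the start, -18.0 kcal/mol, was 16.0 kcal/mol too low.

What does the saddle point look like? At the saddle point the four atoms on Pd6 pair off, C1 across from P2 and O3 across from C5. Follow the metal and the aryl carbon first. Pd6-C1 moves from 2.40 Å in the first minimum to 2.18 Å at the saddle and to 2.05 Å in the second minimum. The guess of 2.20 Å for the forming bond at the saddle point ended up 0.02 Å too long. Then look at the bond to boron. C1-B4 moves from 1.66 Å in the first minimum to 2.02 Å at the transition state. The guess of 1.85 Å for the breaking bond at the transition state was 0.17 Å too short. What happens on the far side of boron? B4-O3 passes from 1.55 Å in the first minimum to 1.47 Å in the transition state and to 1.39 Å in the second minimum. The sum of the three oxygen-boron-oxygen angles at B4 goes from 329° in the first minimum to 342° in the transition structure and to 360° in the second minimum. And how does the oxygen sit on the metal? Pd6-O3 is 2.12 Å in the first minimum and 2.15 Å in the transition structure. The angle C5-Pd6-O3 is 170° in the first minimum, 169° at the transition state and 171° in the second minimum. You have seen this single step, and what lies around it stays outside the profile. The earlier and later steps of the cycle were not computed.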